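On seeing `C=CC[N:9]=[N+:1]=[N-:8].CO/[CH:5]=[CH:4]/C>>C=CC[N:9]1[N:1]=[N:8][C@@H:4](C)[C@@H:5]1OC`, the forecaster reasoned that everything should hang on the methoxy group at C5. As drawn, from left to right, this step is a 1,3-dipolar cycloaddition of an azide to an alkene. Partner A is `C=CC[N:9]=[N+:1]=[N-:8]`, which bears N1, N8 and N9, and partner B is `C/[CH:4]=[CH:5]/OC`, which bears C4 and C5.

You can read the rest off the drawing. Partner A bears the allyl group on N9, with N1 in the middle of the nitrogen chain and N8 at its end. Partner B bears the methoxy group on C5 and the methyl group on C4. Two bonds form, N9-C5 and N8-C4, so a five-membered ring closes. C5-C4 drops to a single bond, and N9-N1 drops to a single bond as well.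

What did the forecaster make of that methoxy group? It reasoned that the oxygen would donate electron density into the double bond and concentrate nucleophilic character on the remote carbon C4. The forecaster argued that partner B should then work mainly through its highest occupied orbital, feeding the lowest empty orbital of partner A. The forecaster expected C5 to take on partial positive charge as C4 gave electrons to N8, and to be the last atom to engage. So what should that do to the two new bonds? The forecaster expected N8-C4 to be well advanced at the transition state and N9-C5 to lag, with the N9-C5 distance considerably longer.

How high should the climb be? The forecaster reasoned that the donor on C5 should narrow the gap between the frontier orbitals. It assumed no special activation beyond that and judged the barrier on those two points alone. And where on the path should the transition state lie? The forecaster reasoned that a strongly exothermic step with long forming bonds and a ring far from closed should have an early transition state.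

Now you leave the forecast behind and open the calculation. What is at stake over the whole step? Energies are given in electronic energy at ωB97M-V/def2-TZVP//B3LYP-D3(BJ)/def2-SVP in the gas phase and a barrier is counted from the separated molecules, unless something else is named. Over the whole step, the calculation arrives at a -33.7 kcal/mol reaction energy at ωB97M-V/def2-TZVP//B3LYP-D3(BJ)/def2-SVP in the gas phase, in electronic energy, between the separate, relaxed molecules of the two sides. Next, the frontier orbitals of the two partners. The gap from the HOMO of partner A to the LUMO of partner B at B3LYP-D3(BJ)/def2-SVP, 8.1 eV, is larger than the gap from the HOMO of partner B to the LUMO of partner A at B3LYP-D3(BJ)/def2-SVP, 5.1 eV.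

How high is the climb, then? The computed path has a 21.0 kcal/mol barrier at ωB97M-V/def2-TZVP//B3LYP-D3(BJ)/def2-SVP in the gas phase, in electronic energy, above the separated molecules. The blind forecast of 18.0 kcal/mol for the barrier in electronic energy above the separated molecules at ωB97M-V/def2-TZVP//B3LYP-D3(BJ)/def2-SVP in the gas phase turned out 3.0 kcal/mol too low.

Now look at the saddle point, where you can ask about the new bonds. The optimised structure has N9-C5 at 2.23 Å at the transition state. The forecast of 2.40 Å for N9-C5 turned out 0.17 Å too long. The other new bond appears as N8-C4 at 2.09 Å. For this distance, the forecast of 2.05 Å for N8-C4 turned out 0.04 Å too short, which counts as a hit.

How strongly are the atoms bonded at that point? The bond orders are of Wiberg's kind, in the IAO basis and the charges are IAO charges, at B3LYP-D3(BJ)/def2-SVP. The calculation places N9-C5 with a bond order of 0.27 at the transition state and N8-C4 with a bond order of 0.40. The bonds inherited from the two partners carry N9-N1 with a bond order of 1.42, C5-C4 with a bond order of 1.44 and N1-N8 with a bond order of 2.02. Charge has moved as well: partner B has given up 0.16 e of charge at the transition state, and partner A has taken up 0.16 e of charge at the transition state.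

How far have the new bonds come? N9-C5 has made 28% of its change in bond order at the transition state, and N8-C4 has made 41% of its change in bond order. On average the two forming bonds stand at 34% of their change in bond order. On the question of where the transition state lies, the blind forecast that the transition state would be early holds: the transition state is early.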